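`CC(C)Oc1cc[c:5]([N+:7]#[C-:1])cc1`

We have two bonds to deal with: C5-C1 has to form and C5-N7 has to break. Let us put the whole step on the board: `CC(C)Oc1cc[c:5]([N+:7]#[C-:1])cc1>>CC(C)Oc1cc[c:5]([C:1]#[N:7])cc1`. The step drawn here, read from left to right, is a rearrangement of an isocyanide to a nitrile.

Let us take stock of what the drawing gives us. On the left, C5 is a carbon of a six-membered benzene ring, and it is bonded to N7. N7 carries a formal positive charge, C1 is the terminal atom with a formal negative charge, and a triple bond joins the two. On the right, the same two atoms are joined by a triple bond and carry no formal charges, but now C1 is the atom bonded to the ring and N7 is the terminal one. So the pair of atoms keeps its triple bond and changes the end that it presents to C5. Across the ring from C5, in the para position, stands the isopropoxy group, attached through its oxygen. The ring, that oxygen and the rest of the isopropoxy group appear on both sides as they are, and neither of the two changing bonds touches the isopropoxy group.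

That leaves us with open questions, and we write them up now, with no energy on the board yet. How many stages does the path take? Where along it does the transition state lie? How high does that transition state stand? Do C5-C1 and C5-N7 change together, or one after the other? We take these in turn as we walk from the left of the board to the right.

Two conventions go up in the corner of the board for the walk. The bond orders are of Wiberg's kind, in the IAO basis. The level is B3LYP-D3(BJ)/def2-SVP in the gas phase and the energies are given in electronic energy, unless something else is named; a barrier is counted from the minimum at the reactant end of the path.

On the shape of the whole thing, the path runs in one stage. We keep our eyes on C5 and on its distances to C1 and N7, with the bond order of each contact. Here is the ring carbon with both of its contacts: at 50% of the stretch of the path in which the bonds change the electronic energy at B3LYP-D3(BJ)/def2-SVP in the gas phase is 39.2 kcal/mol above the minimum at the reactant end of the path, with C5-C1 at 1.72 Å (bond order 0.53), C5-N7 at 1.62 Å (0.65).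

Next we look for the top of the climb. The transition state comes at 66% of the stretch of the path in which the bonds change. Judged by how far the bond changes have come, the transition state is late. The calculation gives the climb to that saddle point as a barrier in electronic energy above the minimum at the reactant end of the path at B3LYP-D3(BJ)/def2-SVP in the gas phase that comes to 41.4 kcal/mol. Beside it stands a barrier in electronic energy above the minimum at the reactant end of the path at ωB97M-V/def2-TZVP//B3LYP-D3(BJ)/def2-SVP in the gas phase that comes to 36.8 kcal/mol.

Now we turn to the question of the two bonds that we put up at the start of the walk. C5-C1 reaches half of its change at 53% of the stretch of the path in which the bonds change, and C5-N7 reaches half of its change at 58% of that stretch.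

Beyond the saddle point we return to the ring carbon and its two contacts: at 75% of the stretch of the path in which the bonds change the electronic energy at B3LYP-D3(BJ)/def2-SVP in the gas phase is 39.9 kcal/mol above the minimum at the reactant end of the path, with C5-C1 at 1.58 Å (bond order 0.82), C5-N7 at 1.94 Å (0.27). The point at 75% of that stretch is not the path's end: its energy stands 60.0 kcal/mol above the minimum at the product end of the path. The step has a -20.1 kcal/mol reaction energy in electronic energy between the minima at the two ends of the path at B3LYP-D3(BJ)/def2-SVP in the gas phase.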